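`Br[c:2]1[cH:7][cH:9]o[cH:1]1.O=C1C=CC(=O)[CH:4]=[C:3]1Br`

On the furan, a bromine sits on C2, right next to C1, and the ring oxygen lies between C1 and C9. C9 and C7 carry hydrogen. On the quinone ring, C3 carries a bromine and C4 a hydrogen, and each of these two carbons stands next to a carbonyl group. The step as drawn is `Br[c:2]1[cH:7][cH:9]o[cH:1]1.O=C1C=CC(=O)[CH:4]=[C:3]1Br>>O=C1C=CC(=O)[C@H:4]2[C@@H:9]3O[C@@H:1]([C:2](Br)=[CH:7]3)[C@@:3]12Br`.

The step drawn here, read from left to right, is a Diels-Alder reaction.

Two bonds form, C9-C4 and C1-C3. C4-C3 drops to a single bond and C7-C2 rises to a double bond. The reacting atoms make a ring of six atoms at the transition state, and the path is endo.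

The forecaster reasoned that both carbonyl groups and the bromine on C3 would make the quinone double bond strongly electron-poor. It reasoned that the furan would be electron-rich at C1 and C9, and it expected a small gap between the frontier orbitals. The forecaster expected a real cost from disturbing the furan ring, and it thought that the bromines on C3 and C2 would stand in each other's way. The forecaster judged that the barrier would come from the balance of these factors. For the reaction energy, the forecaster reasoned that two new sigma bonds in place of two pi bonds should release a great deal of energy. It expected the lost stabilization of the furan and the tension of the oxygen-bridged framework to take back part of that gain, and it concluded that the step should be clearly but moderately favourable.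

How high is the climb? Energies are given in electronic energy at ωB97M-V/def2-TZVP//B3LYP-D3(BJ)/def2-SVP in the gas phase and a barrier is counted from the separated molecules, unless something else is named. The calculation finds a 15.4 kcal/mol barrier above the separated molecules, in electronic energy at ωB97M-V/def2-TZVP//B3LYP-D3(BJ)/def2-SVP in the gas phase. The blind forecast of 17.0 kcal/mol for the barrier in electronic energy above the separated molecules at ωB97M-V/def2-TZVP//B3LYP-D3(BJ)/def2-SVP in the gas phase proved 1.6 kcal/mol too high, which counts as a hit.

Now the kinds of energy, one after another. Zero-point energy comes next, with a 16.2 kcal/mol barrier above the separated molecules, in electronic energy with zero-point energy at ωB97M-V/def2-TZVP//B3LYP-D3(BJ)/def2-SVP in the gas phase. Enthalpy gives a 15.8 kcal/mol barrier above the separated molecules, in enthalpy at ωB97M-V/def2-TZVP//B3LYP-D3(BJ)/def2-SVP in the gas phase. Free energy brings a 30.2 kcal/mol barrier above the separated molecules, in free energy (harmonic, 1 atm) at ωB97M-V/def2-TZVP//B3LYP-D3(BJ)/def2-SVP in the gas phase. With the low modes after Grimme, the same saddle point stands at a 30.8 kcal/mol barrier above the separated molecules, in free energy (low modes after Grimme, 1 atm) at ωB97M-V/def2-TZVP//B3LYP-D3(BJ)/def2-SVP in the gas phase.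

The standard state of a free energy for dissolved species means every species at unit molar concentration. On that footing the harmonic treatment gives a 28.3 kcal/mol barrier above the separated molecules, in free energy (harmonic, 1 M) at ωB97M-V/def2-TZVP//B3LYP-D3(BJ)/def2-SVP in the gas phase. The low modes after Grimme give a 28.9 kcal/mol barrier above the separated molecules, in free energy (low modes after Grimme, 1 M) at ωB97M-V/def2-TZVP//B3LYP-D3(BJ)/def2-SVP in the gas phase.

Back in electronic energy, the method can change while the geometries stay put. Level after level on the same structures (the saddle point and the minima on both sides, from B3LYP-D3(BJ)/def2-SVP), the barrier in electronic energy above the separated molecules in the gas phase reads 13.0 kcal/mol at B3LYP-D3(BJ)/def2-SVP, 13.1 kcal/mol at M06-2X/6-31G(d), 14.8 kcal/mol at ωB97X-D/def2-SVP, 19.0 kcal/mol at ωB97X-D/def2-TZVP and 15.4 kcal/mol at ωB97M-V/def2-TZVP. Taking the methods one at a time, with B3LYP-D3(BJ)/def2-SVP as the reference, M06-2X/6-31G(d)//B3LYP-D3(BJ)/def2-SVP moves the barrier, counted from the separated molecules, by no more than 0.1 kcal/mol, in electronic energy in the gas phase: the two values count as about the same. Next, with B3LYP-D3(BJ)/def2-SVP as the reference, ωB97X-D/def2-SVP//B3LYP-D3(BJ)/def2-SVP gives a barrier, counted from the separated molecules, that is 1.8 kcal/mol higher, in electronic energy in the gas phase. Then, with B3LYP-D3(BJ)/def2-SVP as the reference, ωB97X-D/def2-TZVP//B3LYP-D3(BJ)/def2-SVP gives a barrier, counted from the separated molecules, that is 6.0 kcal/mol higher, in electronic energy in the gas phase.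

That leaves where the step leads. The path shows a reaction energy of -4.6 kcal/mol between the minima at the two ends of the path, in electronic energy at ωB97M-V/def2-TZVP//B3LYP-D3(BJ)/def2-SVP in the gas phase. The same path shows a reaction energy of 2.7 kcal/mol between the minima at the two ends of the path, in electronic energy at B3LYP-D3(BJ)/def2-SVP in the gas phase. The step has a reaction energy of -12.8 kcal/mol between the separate, relaxed molecules of the two sides, in electronic energy at ωB97M-V/def2-TZVP//B3LYP-D3(BJ)/def2-SVP in the gas phase. The blind forecast of -15.0 kcal/mol for the reaction energy in electronic energy between the separate, relaxed molecules of the two sides at ωB97M-V/def2-TZVP//B3LYP-D3(BJ)/def2-SVP in the gas phase proved 2.2 kcal/mol too low.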